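The question is how this step changes when the acetyl group on the chain gives way to a methoxymethyl group. In `CC(=O)C[CH2:7][C:5](=[O:4])[N-:1][N+:2](C)(C)C>>CC(=O)C[CH2:7][N:1]=[C:5]=[O:4].C[N:2](C)C`, C7-N1 has to form, while C7-C5 and N1-N2 have to break. Read off the drawing, C7 leaves C5 and attaches to N1, the atom that N2 quits. C5-N1 rises to a double bond, and N2 departs with its three methyl groups as `CN(C)C`. The second reaction, `COCC[CH2:7][C:5](=[O:4])[N-:1][N+:2](C)(C)C>>COCC[CH2:7][N:1]=[C:5]=[O:4].C[N:2](C)C`, carries the same labels and asks for the same bonds to form and break.

The two reactants, `CC(=O)C[CH2:7][C:5](=[O:4])[N-:1][N+:2](C)(C)C` and `COCC[CH2:7][C:5](=[O:4])[N-:1][N+:2](C)(C)C`, differ in one group alone. Each group stands on the carbon next to C7, and itself holds none of the atoms that gain or lose a bond. Three things are open. How high does each member's barrier stand, what does each transition state look like bond by bond, and where does each step end?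

Energies come next. Unless the sentence names something else, read every energy as electronic energy at ωB97M-V/def2-TZVP on geometries from B3LYP-D3(BJ)/def2-SVP in the gas phase and every barrier as measured from the reactant at its lowest located minimum. For the barrier itself, going from the methoxymethyl member to the acetyl member raises the barrier in electronic energy above the reactant at its lowest located minimum at ωB97M-V/def2-TZVP//B3LYP-D3(BJ)/def2-SVP in the gas phase by 2.6 kcal/mol, from 36.6 kcal/mol to 39.2 kcal/mol.

Now the transition states, one member at a time. By bond order is meant the Wiberg bond order in the IAO basis, by charge the IAO charge, at B3LYP-D3(BJ)/def2-SVP. Of the reacting atoms, C7 is the one joined to the carbon that bears the changed group. The next bonds to ask about are C7-N1 and C7-C5, each set against N1-N2, the bond to the departing nitrogen. How does N1-N2 stand against them in the acetyl member? In the calculation, N1-N2 is further along than C7-N1 at the transition state of the acetyl member, and N1-N2 is further along than C7-C5 at the transition state of the acetyl member. Turning to the methoxymethyl member, N1-N2 is further along than C7-N1 at the transition state of the methoxymethyl member, and N1-N2 is further along than C7-C5 at the transition state of the methoxymethyl member.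

What about each bond's own progress, and the charges on the four atoms C7, C5, N1 and N2? Placed side by side, the two members are about the same in the share of its change in bond order that C7-N1 has made, the share of its change in bond order that C7-C5 has made, the share of its change in bond order that N1-N2 has made, the charge on C7, the charge on C5, the charge on N1 and the charge on N2, all at the transition state. Along the path, the transition state is central in both members.

Now the end of the step. Both members close with the same departing molecule, `CN(C)C`, beside `CC(=O)CCN=C=O` or `COCCCN=C=O`. For the energy of the whole step, the reaction energy in electronic energy between the separate, relaxed molecules of the two sides at ωB97M-V/def2-TZVP//B3LYP-D3(BJ)/def2-SVP in the gas phase for the methoxymethyl member, -17.5 kcal/mol, is lower than that for the acetyl member, -13.1 kcal/mol. Seen from the method that supplied the geometries, the barrier in electronic energy above the reactant at its lowest located minimum at B3LYP-D3(BJ)/def2-SVP in the gas phase for the acetyl member, 36.1 kcal/mol, is higher than that for the methoxymethyl member, 32.6 kcal/mol.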